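Student: How high is the barrier of this ring contraction, and how much does the number move when the level changes?

Let us begin with the reactant, `N[C:1]1=[CH:9]N[C:4](=O)[O:2]C1`. It is a six-membered ring. C1 carries an amino group and is drawn with a double bond to C9. C9 bears one hydrogen and is bonded to the ring nitrogen, which in turn is bonded to the carbonyl carbon C4. C4 is bonded to the ring oxygen O2, and a methylene group links O2 back to C1.

Now the product, `N[C:1]1([CH:9]2N[C:4]2=O)C[O:2]1`. Here C4-C9 forms, so C9, the nitrogen and C4 make a three-membered ring that keeps the carbonyl group. C1-O2 forms as well, which closes a second three-membered ring out of C1, the methylene carbon and O2. C4-O2 breaks, and C1-C9 drops to a single bond, the one link left between the two small rings. At the saddle point the reacting atoms C1, O2, C4 and C9 form a ring of four atoms.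

The saddle point and the minima on both sides were optimised at B3LYP-D3(BJ)/def2-SVP; every other level is a single point on those geometries. What does the dispersion term do to the barrier? What does the move to the other level do? And how high is the climb itself?

A convention comes before any energy: what follows is electronic energy at B3LYP-D3(BJ)/def2-SVP in the gas phase wherever nothing else is named, with each barrier counted from the minimum at the reactant end of the path.

Take the dispersion term to begin with: at B3LYP-D3(BJ)/def2-SVP, in electronic energy, the D3(BJ) dispersion term moves the barrier, counted from the minimum at the reactant end of the path, by 0.1 kcal/mol, which counts as about the same. Then the change of level: in electronic energy in the gas phase, the change from B3LYP-D3(BJ)/def2-SVP to M06-2X/def2-TZVP//B3LYP-D3(BJ)/def2-SVP moves the barrier, counted from the minimum at the reactant end of the path, by 1.0 kcal/mol, which counts as about the same.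

Now the heights themselves: on the geometries optimised at B3LYP-D3(BJ)/def2-SVP, the saddle point's and those of the minima on both sides, the barrier in electronic energy above the minimum at the reactant end of the path in the gas phase comes to 93.2 kcal/mol at B3LYP-D3(BJ)/def2-SVP, 93.1 kcal/mol at B3LYP/def2-SVP and 94.2 kcal/mol at M06-2X/def2-TZVP.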